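Which bonds have to be made and broken in `[CH2:6]=[N+:3]=[N-:9].C1[CH:8]=[CH:5]1>>C1[C@H:8]2[CH2:6][N:3]=[N:9][C@@H:5]12`, and how far does the barrier of this step differ between two kinds of calculation on one set of geometries?

The step drawn here, read from left to right, is a 1,3-dipolar cycloaddition of a diazo compound to an alkene.

Two bonds have to be made, C6-C8 and N9-C5. No connection between two atoms is cut outright, and every atom of both reactants stays in the product. C6-N3 drops to a single bond, and C8-C5 drops to a single bond. N3 and N9 are drawn doubly bonded on both sides of the arrow.

One reactant is diazomethane, `[CH2:6]=[N+:3]=[N-:9]`, a chain of three heavy atoms. Its carbon, C6, carries two hydrogens and no formal charge, and it is doubly bonded to the central nitrogen N3, which carries a formal positive charge. N3 is doubly bonded in turn to the terminal nitrogen N9, which carries a formal negative charge and bears no hydrogen.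

The other reactant is cyclopropene, `C1[CH:8]=[CH:5]1`, a ring of three carbons. C5 and C8 are its two alkene carbons, joined by the double bond, and each bears one hydrogen. The third ring carbon is an unlabelled methylene, and none of the bonds that change touches it. No substituent sits at any reacting atom beyond these hydrogens.

In the product, `C1[C@H:8]2[CH2:6][N:3]=[N:9][C@@H:5]12`, C6-C8 and N9-C5 close a new ring of five atoms, C6, N3, N9, C5 and C8, fused to the three-membered carbon ring through the bond between C5 and C8. The formal charges are gone, and C5 and C8 are drawn as stereocentres.

Electronic energies in the gas phase, barriers from the separated molecules; both levels on geometries from B3LYP-D3(BJ)/def2-SVP.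

-4.9 kcal/mol: by so much this step's barrier moves from B3LYP/def2-SVP, 11.7 kcal/mol, to B3LYP-D3(BJ)/def2-SVP, 6.8 kcal/mol.

Of its class 633 steps are computed alike: for them that move has a median of -8.4 kcal/mol, and eight of ten lie between -10.2 kcal/mol and -6.8 kcal/mol: this step lies over the upper end of that span.

For a next step of this class computed alike: add the class's median to the barrier at B3LYP/def2-SVP and allow for 1.8 kcal/mol: so near the sum came to the barrier at B3LYP-D3(BJ)/def2-SVP in eight of ten or more of these steps.

For this step the sum did not come within the allowance: 3.3 kcal/mol, 3.5 kcal/mol from its barrier at B3LYP-D3(BJ)/def2-SVP.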